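A: Read the drawing first. In `O=[CH:3][NH:5][CH2:6][OH:4]` the nitrogen N5 carries a hydrogen and joins two carbons. One is the formyl carbon C3, which bears a hydrogen and a carbonyl oxygen. The other is the methylene carbon C6, which bears the hydroxyl oxygen O4.

B: And the products?

A: They are `[NH:5]=[CH2:6]` and `O=[CH:3][OH:4]`. O4 ends up on the formyl carbon, so C3-O4 forms. N5-C3 breaks and C6-O4 breaks. C6-N5 rises to a double bond. The reacting atoms C3, N5, C6 and O4 make a ring of four atoms.

B: What would somebody expect from the structures alone?

A: A forecaster who saw only the structures expected a costly step. The forecaster reasoned that a ring of four atoms would force poor angles at the oxygen and at the formyl carbon. It reasoned that the stabilisation of the amide would have to be given up before anything came back. The forecaster mistook the formyl carbon for a good electrophile, though an amide carbonyl carbon is a poor one, and thought the hydroxyl group a reasonable nucleophile, so its guess for the height should stay moderate.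

B: And the sequence?

A: The forecaster pictured the attack of O4 on C3 as the opening move. It reasoned that the push from nitrogen would expel O4 from C6 only once C3 carried its new oxygen. The forecaster concluded that the path would run in two stages through its single transition state, an addition and then the two cleavages. The forecaster judged that the transition state would be central.

B: Then let us walk the path. What do the words mean on the way?

A: For the bonds, by bond order is meant the Wiberg bond order in the IAO basis, by charge the IAO charge. For the energies, unless something else is named, an energy here is an electronic energy at B3LYP-D3(BJ)/def2-SVP in the gas phase, and a barrier is counted from the minimum at the reactant end of the path.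

B: Take a point on the climb and look at the three bonds of the ring that form or break.

A: The calculation gives this much: at 24% of the stretch of the path in which the bonds change the electronic energy at B3LYP-D3(BJ)/def2-SVP in the gas phase is 43.0 kcal/mol above the minimum at the reactant end of the path, with C3-O4 at 1.95 Å (bond order 0.21), N5-C3 at 1.50 Å (0.92), C6-O4 at 1.67 Å (0.79).

B: Where is the top, and what does it cost?

A: On the location, the transition state comes at 46% of the stretch of the path in which the bonds change. The calculation gives a barrier of 65.0 kcal/mol in electronic energy above the minimum at the reactant end of the path at B3LYP-D3(BJ)/def2-SVP in the gas phase. Beside it stands a barrier of 65.3 kcal/mol in electronic energy above the minimum at the reactant end of the path at ωB97M-V/def2-TZVP//B3LYP-D3(BJ)/def2-SVP in the gas phase.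

B: How did the guessed height come out?

A: On the height, the blind forecast of 42.0 kcal/mol for the barrier in electronic energy above the minimum at the reactant end of the path at B3LYP-D3(BJ)/def2-SVP in the gas phase came out 23.0 kcal/mol too low.

B: And the place of the top among the bond changes?

A: On that, the blind forecast that the transition state would be central holds: judged by how far the bond changes have come, the transition state is central.

B: Which of the two breaking bonds has gone further there?

A: According to the calculation, C6-O4 is further along than N5-C3 at the transition state.

B: Does that decide the sequence for the two bonds to O4?

A: On the sequence, the blind forecast that C3-O4 would change before C6-O4 along the path stays open: the calculation does not settle it.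

B: And the shape of the path?

A: On the shape, the forecast that the path would run in two stages does not hold: the path runs in one stage.

B: Finish at the product end. Look at the same three bonds once more, and at the energy that remains.

A: The calculation closes the stretch as follows: at 100% of the stretch of the path in which the bonds change the electronic energy at B3LYP-D3(BJ)/def2-SVP in the gas phase is 31.3 kcal/mol above the minimum at the reactant end of the path, with C3-O4 at 1.38 Å (bond order 1.00), N5-C3 at 2.32 Å (0.09), C6-O4 at 2.67 Å (0.01).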